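`Fc1cc(F)cc([C:2](c2cc(F)cc(F)c2)=[O+:1][O-:3])c1.[NH3:9]`

Two rings sit on C2, and each ring carries two fluorine atoms. C2 is also double-bonded to O1, which bears a formal positive charge and is joined to the terminal O3 with its formal negative charge. The partner is ammonia, and N9 holds H9 as one of its three hydrogens. The reaction as drawn is `Fc1cc(F)cc([C:2](c2cc(F)cc(F)c2)=[O+:1][O-:3])c1.[NH3:9]>>Fc1cc(F)cc([C:2](c2cc(F)cc(F)c2)([O:1][OH:3])[NH2:9])c1`. The step drawn here, read from left to right, is an addition of an N-H bond across a carbonyl oxide.

Reading the two sides, C2-N9 forms, O3-H9 forms and N9-H9 breaks, while C2-O1 drops to a single bond. H9 thus moves from N9 to O3. On the right, C2 has four single bonds, to N9, to O1 and to the two rings; O3 carries the former H9, and N9 keeps two hydrogens. The rings and their fluorine atoms stand outside the bonds drawn as changing. Throughout, by bond order is meant the Wiberg bond order in the IAO basis, by charge the IAO charge.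

Where on the path does the transition state lie? 41% of the stretch of the path in which the bonds change lies before the transition state.

How far have the bond changes come at that point? Judged by how far the bond changes have come at the transition state, 24% on average (under 40% early, over 60% late), the transition state is early; the per cent of the stretch says where it lies on the way, which is another measure.

Which of the bonds has come further at the transition state? At the transition state, C2-N9 is further along than O3-H9, and C2-N9 is further along than N9-H9 at the transition state.

The level is B3LYP-D3(BJ)/def2-SVP in the gas phase, the energies are given in electronic energy and a barrier is counted from the complex of the two partners, unless something else is named. How high is the climb to the transition state? The calculation gives a 6.2 kcal/mol barrier above the complex of the two partners, in electronic energy at B3LYP-D3(BJ)/def2-SVP in the gas phase. Beside it stands a 5.3 kcal/mol barrier above the complex of the two partners, in electronic energy at ωB97M-V/def2-TZVP//B3LYP-D3(BJ)/def2-SVP in the gas phase.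

What separates C2 from N9 further along the path, and where does H9 stand between N9 and O3? Once 50% of the stretch of the path in which the bonds change lies behind, the electronic energy at B3LYP-D3(BJ)/def2-SVP in the gas phase has come to 5.6 kcal/mol above the complex of the two partners; C2-N9 measures 1.90 Å (bond order 0.52), O3-H9 measures 1.60 Å (0.20), N9-H9 measures 1.09 Å (0.71).

Along the path the bonds change in one stage. Do O3-H9 and N9-H9 change as a pair or one after the other? Along the path O3-H9 and N9-H9 change together, and N9-H9 and O3-H9 are about equally far along at the transition state.

Where does each of the three drawn bonds reach half of its change? C2-N9 reaches half of its change at 50% of the stretch of the path in which the bonds change, O3-H9 reaches half of its change at 66% of that stretch, and N9-H9 reaches half of its change at 66% of that stretch.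

How do C2, N9, O3 and H9 stand toward the close of the stretch? Once 97% of the stretch of the path in which the bonds change lies behind, the electronic energy at B3LYP-D3(BJ)/def2-SVP in the gas phase has come to 25.7 kcal/mol below the complex of the two partners; C2-N9 measures 1.49 Å (bond order 0.98), O3-H9 measures 0.99 Å (0.74), N9-H9 measures 1.75 Å (0.13). The point at 97% of that stretch is not the path's end: its energy stands 3.7 kcal/mol above the minimum at the product end of the path. The step carries a reaction energy that comes to -29.4 kcal/mol between the minima at the two ends of the path, in electronic energy at B3LYP-D3(BJ)/def2-SVP in the gas phase.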